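A: In `COc1ccccc1[N@+:1](C)([CH2:6][C:7]#[CH:2])[O-:3]>>COc1ccccc1[N:1](C)[O:3][CH:2]=[C:7]=[CH2:6]`, C2-O3 forms and C6-N1 breaks. C2 is the terminal alkyne carbon, and C6 is the methylene carbon on N1. As drawn, C7-C6 rises to a double bond and C2-C7 goes from a triple to a double bond. The reactant has a formal plus on N1 and a formal minus on O3, and the product has neither. O3 stays on N1 and takes on the three-carbon chain through C2.

B: And the second reaction?

A: `C[N@+:1](c1c(F)c(F)c(F)c(F)c1F)([CH2:6][C:7]#[CH:2])[O-:3]>>C[N:1](c1c(F)c(F)c(F)c(F)c1F)[O:3][CH:2]=[C:7]=[CH2:6]` is the same step with one change: the 2-methoxyphenyl group on N1 gives way to a pentafluorophenyl group. The methyl group on N1 stays, and so does the propargyl chain.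

B: The varied group then stands directly on N1, an atom that loses a bond in this step. What does the swap do to the barrier? And what does it do to each of the two bonds at the transition state?

A: The setting, unless another is named: electronic energy, ωB97M-V/def2-TZVP//B3LYP-D3(BJ)/def2-SVP, the gas phase, with a barrier measured from the reactant at its lowest located minimum. In the calculation, going from the 2-methoxyphenyl member to the pentafluorophenyl member lowers the barrier in electronic energy above the reactant at its lowest located minimum at ωB97M-V/def2-TZVP//B3LYP-D3(BJ)/def2-SVP in the gas phase by 1.4 kcal/mol, from 22.3 kcal/mol to 20.9 kcal/mol.

B: Now the transition states. Begin at the bond on N1, then take the new one.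

A: The bond orders are of Wiberg's kind, in the IAO basis, at B3LYP-D3(BJ)/def2-SVP. The optimised structures show lengths of 2.45 Å for C2-O3 and 2.07 Å for C6-N1 at the transition state of the 2-methoxyphenyl member, beside lengths of 2.61 Å for C2-O3 and 2.05 Å for C6-N1 at the transition state of the pentafluorophenyl member. Across the pair, the two members are about the same in the C6-N1 distance, the share of its change in bond order that C2-O3 has made and the share of its change in bond order that C6-N1 has made, all at the transition state.

B: Within each member, which bond has come further?

A: At the transition state of the 2-methoxyphenyl member, C2-O3 is less advanced than C6-N1, and at the transition state of the pentafluorophenyl member, C6-N1 is further along than C2-O3. As for the place on the path, the transition state is early in both members.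

B: Back to the forming bond. How do the two C2-O3 distances stand?

A: C2-O3 at the transition state of the 2-methoxyphenyl member, 2.45 Å, is shorter than that bond at the transition state of the pentafluorophenyl member, 2.61 Å.

B: Where does the step end?

A: The reaction energy in electronic energy between the reactant and the product, each at its lowest located minimum at ωB97M-V/def2-TZVP//B3LYP-D3(BJ)/def2-SVP in the gas phase for the pentafluorophenyl member, -24.0 kcal/mol, is lower than that for the 2-methoxyphenyl member, -17.9 kcal/mol.

B: And the barriers at the geometry's own level?

A: The barrier in electronic energy above the reactant at its lowest located minimum at B3LYP-D3(BJ)/def2-SVP in the gas phase for the 2-methoxyphenyl member, 12.4 kcal/mol, and that for the pentafluorophenyl member, 11.6 kcal/mol, are about the same.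

B: And the C2-O3 distance at the transition state, set beside the barrier?

A: In this pair the lower barrier in electronic energy above the reactant at its lowest located minimum at ωB97M-V/def2-TZVP//B3LYP-D3(BJ)/def2-SVP in the gas phase goes with the longer C2-O3 distance at the transition state.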